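The reaction as drawn is `c1(O[C@H](CC)C)nc(Nc2ccc(S(=O)(N)=O)cc2)ncc1[CH:7]=[O:1].[C:11]1([N:6]2CCC[C@H]2[C:9](=O)[OH:4])=[CH:5]COCC1>>[OH:1][C@@H:7](c1c(nc(nc1)Nc1ccc(S(N)(=O)=O)cc1)O[C@H](CC)C)[C@H:5]1COCC/[C:11]1=[N+:6]1\CCC[C@H]1[C:9](=O)[O-:4]`.

In the substrate, C7 is the aldehyde carbon and O1 its oxygen. C7 sits on a ring with two nitrogens, and the neighbouring ring carbon bears a butoxy group. In the pyranone proline enamine, C5 and C11 are the two carbons of the ring double bond. C5 carries one hydrogen, and N6, the proline nitrogen, sits on C11. The carboxylic acid group, with C9, O4 and H4, stands on the ring carbon next to N6.

Comparing the two sides settles which bonds change. C7-C5 forms, O1-H4 forms, and H4-O4 breaks. C11-C5 becomes single, N6-C11 rises to a double bond, and C7-O1 becomes single. The product is drawn with a positive charge on N6 and a negative charge on O4.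

The change drawn is an addition of a proline enamine to an aldehyde.

How high is the saddle point between these two sides, in which kind of energy, and counted from where?

One setting holds from here on: the zero is the separate molecules, in gas-phase electronic energy, where nothing else is named. Behind both energies and geometries stands the neural network potential OrbMol v2. The computed step has a barrier of 8.8 kcal/mol, in electronic energy, above the isolated molecules. The barrier belongs to a single initial conformer.

What becomes of this number in another kind of energy? The treatment of low modes after Grimme gives each vibration an entropy between that of a harmonic oscillator and that of a free rotor, closer to the rotor the softer the vibration, while zero-point energy and enthalpy stay harmonic. Free energy (Grimme's treatment of low modes, 298 K, 1 atm) instead of electronic energy raises the barrier measured from the separate molecules by 16.0 kcal/mol. The same saddle point then carries a barrier of 24.8 kcal/mol, in free energy, above the separated molecules.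

From where is the barrier counted? The two molecules can be taken apart from each other, or as the pair that they form. The electronic barrier is 14.3 kcal/mol higher from the two partners' complex than from the separated molecules. The saddle point also has a barrier of 23.1 kcal/mol, in electronic energy, above the complex of the two partners. Its free-energy counterpart is a barrier of 23.3 kcal/mol, in free energy, above the complex of the two partners.

Where does the step lead? The computation returns a 4.1 kcal/mol reaction energy, in electronic energy, from one end of the path to the other (from the complex, not from the separate molecules). The potential mimics ωB97M-V with def2-TZVPD. The energy of the saddle point was lowered by three tenths of a kcal/mol, to match DFT on like steps. The electronic energies hold no zero-point energy, and a hydrogen moves in this step.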